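A: The forecaster could see the drawn structures and the list of bonds that change, and it could see no number of the calculation. The step is `[CH3:3][C:1](C)(C)[O:2][C:7](=[O:8])N([C@@H](C)c1cc2c(nc1)ccs2)c1cccnc1C>>C[C@@H](c1cnc2c(c1)scc2)N([C:7](=[O:2])[OH:8])c1c(C)nccc1.[CH2:3]=[C:1](C)C`.

B: What kind of step is that?

A: In kind, the step is a loss of isobutene from a tert-butyl carbamate.

B: Which atoms take part?

A: O8-H3 forms, O2-C1 breaks and C3-H3 breaks. In the reactant H3 sits on C3, a methyl carbon of the tert-butyl group, and O8 is the carbonyl oxygen on C7.

B: What did the forecaster make of that?

A: The forecaster pictured one ring-shaped transition state with O8 taking H3 from C3. It argued that no charged intermediates would be available in the gas phase. The forecaster reasoned that all the charge separation would have to be carried within that one structure.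

B: Which bond should be the most advanced?

A: The forecaster expected C1 to stabilise positive charge very well because it is tertiary. It reasoned that O2-C1 should therefore be far advanced in breaking, with the proton transfer less advanced. The forecaster pictured H3 in transit between C3 and O8, somewhat closer to C3 or central.

B: Would the nitrogen matter?

A: The forecaster thought that donation from the nitrogen would make O8 more basic and help it pick up the proton. It reasoned that the pyridine ring would weaken that effect somewhat. The forecaster judged that the heteroaryl groups would make the carbamate a somewhat better leaving group.

B: And the height of the barrier?

A: The forecaster argued that a purely electronic barrier would carry no zero-point softening from the transferring hydrogen, and it concluded that the value should sit on the high side of the enthalpic one.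

B: Then to the calculation. What is its setting?

A: Gas-phase electronic energy is meant, counted from the starting minimum. Coordinates and energies were obtained with the neural network potential OrbMol v2. The potential stands in for ωB97M-V with def2-TZVPD. Every electronic energy holds a correction from a small network trained on like steps at the potential's target DFT level.

B: How large is the barrier?

A: The computed step carries a barrier that comes to 42.2 kcal/mol. The blind guess of 39.0 kcal/mol for the barrier came out 3.2 kcal/mol too low. A single starting conformer lies behind the barrier.

B: And the energy balance?

A: Beside it stands a 12.8 kcal/mol reaction energy between the minima at either end, the products staying together as one complex.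

B: Now the bonds. What about C3-H3?

A: The optimised structures show C3-H3 of length 1.09 Å at the path's reactant end and C3-H3 at 1.26 Å at the saddle point. The bond orders are Wiberg values, computed with GFN2-xTB. The three drawn bonds stand with a bond order of 0.53 for C3-H3 at the saddle, a bond order of 0.29 for O8-H3 and a bond order of 0.21 for O2-C1. Next come a bond order of 1.32 for C7-O8, a bond order of 1.42 for C7-O2 and a bond order of 1.36 for C1-C3.

B: What are the lengths for O2-C1?

A: The calculation finds O2-C1 at 1.46 Å at the path's start and O2-C1 at 2.16 Å at the saddle point. The guess of 2.40 Å for O2-C1 ended up 0.24 Å too long.

B: And O8-H3?

A: Here the geometries have an O8-H3 distance of 0.98 Å at the path's end and O8-H3 at 1.38 Å at the saddle. The forecast of 1.38 Å for O8-H3 turned out right to the printed digit. Zero-point energy is missing from the electronic energies, while a hydrogen moves in this step.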